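A dimethylsilyl group and a para-fluorophenyl group stand on neighbouring carbons of one five-membered ring in the reaction as drawn, `C[SiH:3](C)[C@H:4]1[CH:9]=[CH:2][CH:5]=[C:8]1c1ccc(F)cc1>>C[SiH:3](C)[C@@H:9]1[CH:4]=[C:8](c2ccc(F)cc2)[CH:5]=[CH:2]1`. As drawn, from left to right, this step is a [1,5]-sigmatropic shift of a silyl group around a cyclopentadiene ring. In the reactant, C4 is the one saturated ring carbon, and it is drawn with a defined configuration. It bears a hydrogen and the silicon atom Si3, which in turn carries two methyl groups and its own hydrogen. The two ring neighbours of C4 differ in what they hold: C8 carries the para-fluorophenyl group and no hydrogen, whereas C9 carries one hydrogen. The remaining ring atoms, C2 and C5, each bear one hydrogen. Reading round the ring from C9, the drawn double bonds are C9-C2 and C5-C8, with the single bond C2-C5 between them, so the aryl ring stands on one end of the diene, at the carbon next to the silyl-bearing centre. The silyl group arrives at C9, the neighbour that bears hydrogen: Si3-C4 breaks and Si3-C9 forms. The ring bond joining C4 and C9 is single on both sides of the arrow. In the same step, C4-C8 and C2-C5 each rise to a double bond, C9-C2 drops to a single bond, and C5-C8 drops to a single bond. In the product, C9 is the saturated ring carbon, with a defined configuration, and bears silicon and one hydrogen; C4 keeps one hydrogen and now separates the silyl-bearing carbon from the aryl-bearing C8. Geometries from B3LYP-D3(BJ)/def2-SVP; on them electronic energies in the gas phase, barriers from the reactant at its lowest located minimum. From B3LYP-D3(BJ)/def2-SVP to ωB97M-V/def2-TZVP this step's barrier goes from 15.1 kcal/mol to 13.5 kcal/mol: by -1.6 kcal/mol. Eight of ten of the 212 steps of its class computed alike show a move between -2.6 kcal/mol and -1.3 kcal/mol, with a median of -1.7 kcal/mol: this step lies inside that span. The barrier at B3LYP-D3(BJ)/def2-SVP with the class's median added came within 0.9 kcal/mol of the barrier at ωB97M-V/def2-TZVP in eight of ten or more of these steps: allow for as much on a next step of the class. For this step the sum is 13.4 kcal/mol and the barrier at ωB97M-V/def2-TZVP 13.5 kcal/mol: 0.1 kcal/mol apart, within the allowance.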